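Which bonds form in this step, between which labelled atoms, and what stands on those atoms? In `C=C[C:6]#[N+:7][O-:5]`, a vinyl group sits on C6, C6 is triply bonded to N7, and N7 carries O5, with a formal positive charge on N7 and a formal negative charge on O5. In `CC(C)N(C)[C:8]#[N:3]`, C8 is triply bonded to the terminal N3 and singly bonded to an amino nitrogen that bears one methyl and one isopropyl group. The step as drawn is `C=C[C:6]#[N+:7][O-:5].CC(C)N(C)[C:8]#[N:3]>>C=C[c:6]1[n:7][o:5][c:8](N(C)C(C)C)[n:3]1`. The step drawn here, read from left to right, is a 1,3-dipolar cycloaddition of a nitrile oxide to a cyano group. Two bonds form: C6-N3 and O5-C8. C6 and O5 are the two ends of the chain C6, N7, O5, and C8 and N3 are the two atoms of the cyano group. The product `C=C[c:6]1[n:7][o:5][c:8](N(C)C(C)C)[n:3]1` holds a five-membered ring that runs C6, N7, O5, C8, N3. In it, C8 stands between O5 and N3 and bears the amino nitrogen, while C6 stands between N7 and N3 and bears the vinyl group. C6-N7 and N3-C8, each drawn triple in its reactant, are ring bonds of the product. One level serves throughout, B3LYP-D3(BJ)/def2-SVP, and the energies are electronic; every barrier is taken from the separated molecules; a solvent model enters by single points alone, on the geometries optimised in the gas phase. From the gas phase to a conductor-like polarizable continuum model of acetonitrile this step's barrier goes from 6.8 kcal/mol to 12.1 kcal/mol: a change of +5.3 kcal/mol. Taking the 67 counted steps of the class together, the shifts centre on a median of +3.7 kcal/mol, with eight of ten inside +2.7 kcal/mol to +5.1 kcal/mol; this step belongs to those counted and lies above that span. As for a further step of this class, the barrier in the conductor-like model of acetonitrile is estimated as the one in the gas phase plus 3.7 kcal/mol, plus or minus 1.4 kcal/mol, the span's greatest distance from the median; the margin takes up the spread of the shift: how near a continuum model comes to a real solvent is another matter. With this step's own numbers the rule reads 6.8 kcal/mol plus 3.7 kcal/mol, or 10.5 kcal/mol; the barrier computed in the conductor-like model of acetonitrile is 12.1 kcal/mol; the two lie 1.6 kcal/mol apart, outside the margin; with nothing added the gap would be 5.3 kcal/mol.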